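Question: for the reaction `CS(=O)(=O)[N:3]=[N+:9]=[N-:4].CC(C)[C:8]#[C:5]C>>CC(C)[c:8]1[n:3](S(C)(=O)=O)[n:9][n:4][c:5]1C`, where does the transition state lie, how high is the barrier, and how do the changing bonds stand along the path?

Answer: Two bonds have to be made, N3-C8 and N4-C5, and the drawing marks no bond as broken. The azide `CS(=O)(=O)[N:3]=[N+:9]=[N-:4]` offers a chain of three nitrogen atoms. N3 is the end that carries the methylsulfonyl group, N9 is the central atom with the formal positive charge, and N4 is the free end with the formal negative charge. The alkyne `CC(C)[C:8]#[C:5]C` offers C8 and C5, joined by a triple bond. C8 bears the isopropyl group and C5 bears the methyl group. The product `C[c:5]1[n:4][n:9][n:3](S(C)(=O)=O)[c:8]1C(C)C` holds a five-membered ring of three nitrogen atoms and two carbon atoms. In that ring N3 is bonded to C8, N4 is bonded to C5, and N9 stands between N3 and N4. The methylsulfonyl group stays on N3, the isopropyl group on C8 and the methyl group on C5. The drawing of the product carries no formal charges. C8-C5 is a triple bond in the alkyne and a ring bond in the product. Each of the two new bonds joins one end of the nitrogen chain to one carbon of the triple bond. The step drawn here, read from left to right, is a 1,3-dipolar cycloaddition of an azide to an alkyne.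

The numbers from here on come from the calculation. Unless the sentence names something else, read every energy as electronic energy at B3LYP-D3(BJ)/def2-SVP in the gas phase and every barrier as measured from the complex of the two partners. Bond orders are Wiberg bond orders in the IAO basis.

Where does the transition state lie? 27% of the stretch of the path in which the bonds change lies before the transition state. The two forming bonds have made 20% of their change in bond order at the transition state, on average: by that measure (under 40% early, over 60% late) it is early; where it lies on the way, in per cent of the stretch, is another measure. How high is the barrier? The calculation finds a barrier of 20.5 kcal/mol at B3LYP-D3(BJ)/def2-SVP in the gas phase, in electronic energy, above the complex of the two partners, next to a barrier of 23.7 kcal/mol at ωB97M-V/def2-TZVP//B3LYP-D3(BJ)/def2-SVP in the gas phase, in electronic energy, above the complex of the two partners. The path has a single stage.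

The four atoms to read along that path are N3, C8, N4 and C5. 26% into the stretch of the path in which the bonds change, the electronic energy at B3LYP-D3(BJ)/def2-SVP in the gas phase stands at 20.5 kcal/mol above the complex of the two partners; N3-C8 is 2.32 Å long (bond order 0.20), N4-C5 is 2.14 Å long (0.30). How do N3-C8 and N4-C5 stand further along? 73% into that stretch the energy stands at -10.3 kcal/mol; N3-C8 is 1.84 Å long (bond order 0.78), N4-C5 is 1.47 Å long (1.07). The path goes on beyond the point at 73% of that stretch: the energy there is still 48.5 kcal/mol above the minimum at the product end of the path. The step has a -58.8 kcal/mol reaction energy at B3LYP-D3(BJ)/def2-SVP in the gas phase, in electronic energy, between the minima at the two ends of the path.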